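Question: for the step `[CH3:3][OH:6].CC(C)C[N:1]=[CH2:5]>>[CH2:3]=[O:6].CC(C)C[NH:1][CH3:5]`, which bonds change between which named atoms, how high is its barrier in two kinds of calculation, and what is to be allowed for on a next step of its class?

As drawn, from left to right, this step is an uncatalysed transfer of two hydrogens from an alcohol to an imine.

The alcohol is methanol, `[CH3:3][OH:6]`. Its carbon C3 carries three hydrogens, among them H3, and has O6 as its single neighbour other than hydrogen; O6 carries the hydroxyl hydrogen H6. The imine, `[CH2:5]=[N:1]CC(C)C`, has one carbon-nitrogen double bond, C5-N1. C5 is a methylene end with two hydrogens and no carbon group on it. N1 has no hydrogen and carries an isobutyl group, joined through that group's methylene carbon; the branching carbon with its two methyl groups stands two bonds away from N1. Neither reactant has a ring or a formal charge.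

Between the two carbons, H3-C3 breaks and H3-C5 forms. Between oxygen and nitrogen, O6-H6 breaks and H6-N1 forms. In the same step, C3-O6 rises to a double bond and C5-N1 drops to a single bond. The isobutyl group has no bond among those that change. New in the products are the carbon-oxygen double bond of formaldehyde, `[CH2:3]=[O:6]`, in which C3 now bears two hydrogens and O6 none, and, in the secondary amine `[CH3:5][NH:1]CC(C)C`, a methyl group made from C5 and a hydrogen on N1.

On geometries from B3LYP-D3(BJ)/def2-SVP throughout: electronic energies in the gas phase, with barriers from the separated molecules.

The barrier of this step: 18.2 kcal/mol at B3LYP-D3(BJ)/def2-SVP; 24.1 kcal/mol at B3LYP-D3(BJ)/def2-TZVP; the move, +5.9 kcal/mol.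

For that change the class's median is +5.8 kcal/mol over 92 steps computed alike; eight of ten lie between +5.0 kcal/mol and +6.7 kcal/mol; this step lies inside that span.

For a next step of this class computed alike: add the class's median to the barrier at B3LYP-D3(BJ)/def2-SVP and allow for 0.9 kcal/mol: in eight of ten or more of these steps the sum lay that near the barrier at B3LYP-D3(BJ)/def2-TZVP.

For this step the sum is 24.0 kcal/mol and the barrier at B3LYP-D3(BJ)/def2-TZVP 24.1 kcal/mol: 0.1 kcal/mol apart, within the allowance; without the median added the miss is 5.9 kcal/mol; this step is itself among the 92 steps counted.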